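If one step is computed in two ways on the same geometries, how far apart do its two barriers come, and what do I allow for on a next step of its kind?

Let us begin with the drawing, `[H]/N=[C:3](/N[C:2](O)=[O:4])[CH:1]=O>>[H]/N=[C:3]1/N[C:2]1(O)[O:4][CH:1]=O`, and with the groups on the reacting atoms: C3 is an imine carbon carrying the formyl group of C1, and C2, one nitrogen away from it, is the carbonyl carbon of a carbamic acid group, with a hydroxyl group beside O4. The bonds that change in this step: a carbon-carbon bond forms, a carbon-oxygen bond forms, a carbon-carbon bond breaks and a carbon-oxygen double bond becomes a single bond; the members of its class, steps that start from one molecule, drawn from two public data sets and recomputed here, share this pattern. The class takes in which changing bonds share an atom and leaves out all else in a structure; in size the members go up to 10 non-hydrogen atoms.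

The reactant is an open chain, with one nitrogen bridging C3 and C2 and a second nitrogen as the imine end on C3. C3-C1 breaks, and the formyl group passes from C3 to O4, where C1-O4 forms. C2-C3 forms, and C2-O4 drops to a single bond. At the saddle point, C1, C3, C2 and O4 make up a ring of four atoms. The product holds a new ring of three atoms, made of C2, C3 and the bridging nitrogen. C3 now bears C2 in that ring, C2 bears its hydroxyl group and O4, and O4 bears the formyl group, so the product is a formate ester.

Geometries from B3LYP-D3(BJ)/def2-SVP; on them electronic energies in the gas phase, barriers from the minimum at the reactant end of the path. Between B3LYP-D3(BJ)/def2-SVP and ωB97M-V/def2-TZVP this step's barrier moves by -1.8 kcal/mol: from 94.6 kcal/mol to 92.8 kcal/mol. Over 119 steps of the class, computed alike, that change has a median of -0.3 kcal/mol; its middle eight tenths run from -3.0 kcal/mol to +3.2 kcal/mol: this step lies inside that span. The class's median move is small, -0.3 kcal/mol, so it is the allowance that counts; for a next step computed alike expect the barrier at ωB97M-V/def2-TZVP within 3.5 kcal/mol of its barrier at B3LYP-D3(BJ)/def2-SVP plus the class's median: in the class itself that held for eight of ten or more of the steps. Taken as it is, this step's barrier at B3LYP-D3(BJ)/def2-SVP misses the one at ωB97M-V/def2-TZVP by 1.8 kcal/mol; with the median added the sum reads 94.3 kcal/mol and misses by 1.5 kcal/mol: within the allowance. The 119 steps counted include this step.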